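The diene `[CH2:6]=[C:9](C)/[CH:4]=[CH:3]/SC` carries a methylthio group on its terminal carbon C3 and a methyl group on the inner carbon C9. The diene of the chloro member, `[CH2:6]=[C:9](C)/[CH:4]=[CH:3]/Cl`, has a chlorine atom on C3 in place of the methylthio group, and the two share everything else. The alkyne `C[C:8]#[C:1]C#N`, the partner of both, bears a cyano group on C1 and a methyl group on C8. In the reaction of the methylthio diene, `CS/[CH:3]=[CH:4]/[C:9](C)=[CH2:6].C[C:8]#[C:1]C#N>>CS[C@H:3]1[CH:4]=[C:9](C)[CH2:6][C:8](C)=[C:1]1C#N`, two bonds form, C6-C8 and C3-C1, and a six-membered ring closes. The group that varies sits directly on C3, an atom that gains a bond.

The forecaster reasoned that the cyano group left the alkyne electron-poor and that the barrier would fall as the diene became a better donor. The forecaster judged chlorine a poor donor whose inductive withdrawal would largely cancel the donation it gave. Sulfur was thought to be a soft and polarizable donor whose lone pair would mix well with the diene and raise the occupied orbital that engaged the alkyne. The forecaster expected the methylthio diene to have the lower barrier and guessed at the size of the gap.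

Unless something else is named, barriers are counted from the separated molecules and given in electronic energy, in the gas phase, at ωB97M-V/def2-TZVP//B3LYP-D3(BJ)/def2-SVP. The blind forecast that the methylthio member would have the lower barrier holds: the barrier in electronic energy above the separated molecules at ωB97M-V/def2-TZVP//B3LYP-D3(BJ)/def2-SVP in the gas phase for the methylthio member, 20.8 kcal/mol, is lower than that for the chloro member, 24.1 kcal/mol. Set side by side, the barrier in electronic energy above the separated molecules at ωB97M-V/def2-TZVP//B3LYP-D3(BJ)/def2-SVP in the gas phase of the methylthio member lies 3.3 kcal/mol below that of the chloro member. The blind forecast of 2.5 kcal/mol for the gap by which the methylthio member would lie below the other, both barriers taken in electronic energy above the separated molecules at ωB97M-V/def2-TZVP//B3LYP-D3(BJ)/def2-SVP in the gas phase, came out 0.8 kcal/mol too small, which counts as a hit.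

The bond to ask about next is C3-C1, the one that reaches the carbon bearing the varied group. C3-C1 at the transition state of the chloro member, 2.56 Å, is shorter than that bond at the transition state of the methylthio member, 2.76 Å. Bond orders are Wiberg bond orders in the IAO basis, at B3LYP-D3(BJ)/def2-SVP. How far has this bond come? C3-C1 has covered 18% of the way to its product bond order at the transition state of the chloro member, and C3-C1 has covered 13% of the way to its product bond order at the transition state of the methylthio member. The other new bond, C6-C8, starts from the methylene carbon at the opposite end of the diene. C6-C8 at the transition state of the methylthio member, 2.02 Å, is shorter than that bond at the transition state of the chloro member, 2.09 Å, and the share of its change in bond order that C6-C8 has made at the transition state of the chloro member, 39%, and that at the transition state of the methylthio member, 44%, are about the same. Within each member, C6-C8 is further along than C3-C1 at the transition state of the chloro member, and at the transition state of the methylthio member, C3-C1 is less advanced than C6-C8. Along the path as a whole, the transition state is early in both members.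

The ring products are `CS[C@H]1C=C(C)CC(C)=C1C#N` for the methylthio member and `CC1=C[C@H](Cl)C(C#N)=C(C)C1` for the chloro member. For the energy of the whole step, the reaction energy in electronic energy between the separate, relaxed molecules of the two sides at ωB97M-V/def2-TZVP//B3LYP-D3(BJ)/def2-SVP in the gas phase for the chloro member, -64.3 kcal/mol, and that for the methylthio member, -64.9 kcal/mol, are about the same.

Does the C6-C8 distance at the transition state go along with the barrier here?

In this pair the lower barrier in electronic energy above the separated molecules at ωB97M-V/def2-TZVP//B3LYP-D3(BJ)/def2-SVP in the gas phase goes with the shorter C6-C8 distance at the transition state.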